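Start with what is drawn. The furan `CO[c:6]1[cH:4][cH:5]o[cH:2]1` carries a methoxy group on C6. C6 is joined to C2 and C4, and the ring oxygen is joined to C2 and C5. C2 therefore sits between the ring oxygen and the methoxy-bearing carbon, and C5 sits between the ring oxygen and C4. The aldehyde `Fc1cc(F)cc([CH:3]=[O:7])c1` has its carbonyl carbon C3 joined to O7, to a hydrogen and to an aryl ring with two fluorine atoms.

C2 and C5 are the two furan carbons that can take up the carbonyl group, and that is the fork. On the meta paths, drawn for the exo case as `CO[c:6]1[cH:4][cH:5]o[cH:2]1.Fc1cc(F)cc([CH:3]=[O:7])c1>>CO[C:6]1=[CH:4][C@H:5]2O[C@@H:2]1[C@H:3](c1cc(F)cc(F)c1)[O:7]2`, C2-C3 and C5-O7 form. On the para paths, drawn for the exo case as `CO[c:6]1[cH:4][cH:5]o[cH:2]1.Fc1cc(F)cc([CH:3]=[O:7])c1>>CO[C:6]1=[CH:4][C@H:5]2O[C@@H:2]1[O:7][C@@H:3]2c1cc(F)cc(F)c1`, C5-C3 and C2-O7 form. Within each pair the same bonds form, and the two paths go by the names endo and exo. The meta pair ends at the stereoisomers `CO[C:6]1=[CH:4][C@H:5]2O[C@@H:2]1[C@H:3](c1cc(F)cc(F)c1)[O:7]2` for exo and `CO[C:6]1=[CH:4][C@@H:5]2O[C@H:2]1[C@H:3](c1cc(F)cc(F)c1)[O:7]2` for endo. The reacting atoms form a ring of six atoms at the transition state. In the drawn products C6-C4 rises to a double bond, C2-C6 drops to a single bond, C4-C5 drops to a single bond and C3-O7 drops to a single bond.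

The forecaster reasoned that the barrier would depend mainly on how nucleophilic the furan carbon attacking C3 was. The forecaster thought that the methoxy group and the ring oxygen would both enrich C2, whereas C5 would be enriched by the ring oxygen alone. The forecaster expected clearly lower barriers on the meta paths than on the para paths. The forecaster thought that attractive contact between the aryl group and the furan would put endo below exo within each pair. The forecaster judged that the choice of furan carbon would outweigh the choice of endo or exo. The barriers were expected to come in the order endo meta, exo meta, endo para, exo para.

Now the barriers. What follows is electronic energy at ωB97M-V/def2-TZVP on geometries from B3LYP-D3(BJ)/def2-SVP in the gas phase, with each barrier counted from the separated molecules, wherever nothing else is named. The blind forecast that the barriers would rise in the order the endo meta path, the exo meta path, the endo para path and the exo para path holds as far as the calculation tells them apart: in rising order of the barrier in electronic energy above the separated molecules at ωB97M-V/def2-TZVP//B3LYP-D3(BJ)/def2-SVP in the gas phase: the endo meta path, 16.2 kcal/mol; the exo meta path, 18.2 kcal/mol; the endo para path, 22.7 kcal/mol, and the exo para path, 23.5 kcal/mol, about the same.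

What do the transition states look like? Charges are IAO charges and bond orders are Wiberg bond orders in the IAO basis, at B3LYP-D3(BJ)/def2-SVP. Taking the meta pair, the optimised structures have lengths of 1.85 Å for C2-C3 and 2.03 Å for C5-O7 at the transition state of the exo meta path and lengths of 1.86 Å for C2-C3 and 2.01 Å for C5-O7 at the transition state of the endo meta path. The para pair has lengths of 1.89 Å for C5-C3 and 1.96 Å for C2-O7 at the transition state of the exo para path and lengths of 1.89 Å for C5-C3 and 1.96 Å for C2-O7 at the transition state of the endo para path. The transition state is central in all four paths.

Back to the meta pair and the choice between its two names. The endo meta path is favoured over the exo meta path, of the paths computed, and the barrier in electronic energy above the separated molecules at ωB97M-V/def2-TZVP//B3LYP-D3(BJ)/def2-SVP in the gas phase of the endo meta path lies 2.0 kcal/mol below that of the exo meta path. Across all four, the calculation has a range of 7.3 kcal/mol between the lowest and the highest value of the barrier in electronic energy above the separated molecules at ωB97M-V/def2-TZVP//B3LYP-D3(BJ)/def2-SVP in the gas phase in the series.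

Next, how far has each new bond come on the meta pair? At the transition state of the exo meta path, C5-O7 is less advanced than C2-C3, and at the transition state of the endo meta path, C2-C3 is further along than C5-O7. On the carbonyl oxygen, the exo pair carries O7 with a charge of -0.51 e at the transition state of the exo meta path and O7 with a charge of -0.49 e at the transition state of the exo para path. The endo pair carries O7 with a charge of -0.51 e at the transition state of the endo meta path and O7 with a charge of -0.48 e at the transition state of the endo para path.

Each path ends at its own product. The meta pair opens with a reaction energy of -3.3 kcal/mol in electronic energy between the separate, relaxed molecules of the two sides at ωB97M-V/def2-TZVP//B3LYP-D3(BJ)/def2-SVP in the gas phase on the exo meta path. Beside it stands a reaction energy of -4.6 kcal/mol in electronic energy between the separate, relaxed molecules of the two sides at ωB97M-V/def2-TZVP//B3LYP-D3(BJ)/def2-SVP in the gas phase on the endo meta path. The para pair comes to a reaction energy of -2.8 kcal/mol in electronic energy between the separate, relaxed molecules of the two sides at ωB97M-V/def2-TZVP//B3LYP-D3(BJ)/def2-SVP in the gas phase on the exo para path. Its partner comes to a reaction energy of -3.7 kcal/mol in electronic energy between the separate, relaxed molecules of the two sides at ωB97M-V/def2-TZVP//B3LYP-D3(BJ)/def2-SVP in the gas phase on the endo para path.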